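Start with the drawing, and with the groups that sit on the atoms that react: `C[N@+:7](c1ccco1)([CH2:2][C:8]#[CH:6])[O-:9]>>C[N:7](c1ccco1)[O:9][CH:6]=[C:8]=[CH2:2]`. The step drawn here, read from left to right, is a [2,3] shift of propargylamine N-oxides to O-allenyl hydroxylamines.

What sits on N7? You count four partners: a methyl group, a furan ring joined through the ring carbon next to the ring oxygen, the oxygen O9, and the methylene carbon C2. N7 carries a formal plus charge and O9 a formal minus charge. And what lies beyond C2? C2 is bonded to C8, and C8 has a triple bond to C6, the terminal carbon with its one hydrogen. Which bonds change on the way to the product? C2-N7 breaks. C6-O9 forms, and O9 becomes the link between N7 and C6. C8-C2 rises to a double bond, and C6-C8 drops to a double bond. What do you have on the right, then? A structure with no formal charges, in which C6, C8 and C2 make up the allene, with C2 as its methylene end.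

A barrier is counted from the reactant at its lowest located minimum; the structures are the gas-phase ones throughout, and a solvent model is laid on them in single-point calculations; the barriers told here are electronic energies, all at B3LYP-D3(BJ)/def2-SVP. This step has a barrier of 13.5 kcal/mol in a conductor-like polarizable continuum model of acetonitrile and one of 12.6 kcal/mol in the SMD (solvation model based on density) continuum model of acetonitrile: the change of model shifts the barrier by -0.9 kcal/mol. Taking the 36 counted steps of the class together, the same change of model shifts the barrier by -1.1 kcal/mol in the median, and by -1.7 kcal/mol to -0.8 kcal/mol in eight of ten; this step belongs to those counted and lies within that span. Should a further step of the class come up, to get the barrier in the SMD model of acetonitrile, take 1.1 kcal/mol off the one in the conductor-like model of acetonitrile, plus or minus 0.6 kcal/mol, the farthest that the span runs from its median; no error of a continuum model is in that margin, only the spread of the shift; more than half of the median shift is margin here (0.6 kcal/mol of 1.1 kcal/mol): the direction carries to a further step, the size much less so. For the step at hand, 13.5 kcal/mol less 1.1 kcal/mol gives 12.4 kcal/mol, while the SMD model of acetonitrile gives 12.6 kcal/mol, so that 0.2 kcal/mol lies between the two, inside the margin; the barrier in the conductor-like model of acetonitrile, left as it is, lies 0.9 kcal/mol from the value computed in the SMD model of acetonitrile. On the same geometries the more reliable ωB97M-V/def2-TZVP puts this step's gas-phase barrier 10.3 kcal/mol higher than B3LYP-D3(BJ)/def2-SVP does.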